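The reaction is `C[CH-:9][NH+:4]=[CH2:2].C[C@@H:8]1O[CH2:3]1>>C[CH:9]1[NH:4][CH2:2][CH2:3]O[CH:8]1C`. In the first reactant, `C[CH-:9][NH+:4]=[CH2:2]`, the nitrogen N4 carries one hydrogen and a formal positive charge and sits between two carbon atoms: C9, which bears a methyl group, one hydrogen and the formal negative charge, and C2, an unsubstituted methylene end drawn with a double bond to N4. The second reactant, `C[C@@H:8]1O[CH2:3]1`, is a three-membered ring of one oxygen and two carbon atoms: C8 bears a methyl group, and C3 is a methylene group. The product, `C[CH:9]1[NH:4][CH2:2][CH2:3]O[CH:8]1C`, is a six-membered ring that holds both the nitrogen and the oxygen.

Setting the two sides next to each other gives the bookkeeping. C8-C9 forms and C3-C2 forms, while the ring bond C8-C3 breaks. Both carbon-oxygen bonds of the small ring appear unchanged in the product, so the three-atom unit C9, N4, C2 is inserted between C8 and C3, and the oxygen bridges these two carbons in the new ring. The reacting atoms C9, N4, C2, C3 and C8 form a ring of five atoms at the transition state. One new bond joins two methyl-bearing carbons, the other joins two methylene carbons. How long is each of them at the saddle point, and how far is the carbon-carbon bond of the small ring stretched there?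

For the two new bonds the calculation gives that C8-C9 at the transition state, 2.46 Å, is longer than C3-C2, 2.16 Å. For the bond that is given up, C3-C2 at the transition state, 2.16 Å, is longer than C8-C3, 1.83 Å.

Distances of forming and breaking bonds are hard to set against each other directly, and bond orders offer a common scale. Here by bond order is meant the Wiberg bond order in the IAO basis, by charge the IAO charge, at B3LYP-D3(BJ)/def2-SVP on the data set's geometries. On that scale C8-C9 has made 34% of its change in bond order at the transition state, C3-C2 has made 44% of its change in bond order, and C8-C3 has made 43% of its change in bond order. For the pair of bonds that share C3, the calculation finds that C3-C2 and C8-C3 are about equally far along at the transition state. Does the saddle point look like the reactants or like the product? The calculation gives that on average the three forming and breaking bonds stand at 40% of their change in bond order at the transition state, and the transition state is central. The two bonds to nitrogen can be asked about in the same picture: the calculation gives C9-N4 with a bond order of 1.29 at the transition state and C2-N4 with a bond order of 1.25.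

What remains is the height of the saddle point and the energy of the two sides. For the energies, the level is B3LYP-D3/TZVP in the gas phase and the energies are given in electronic energy, unless something else is named; a barrier is counted from the separate reactants, each as the data set optimised it on its own. Bond orders and charges are ours, at B3LYP-D3(BJ)/def2-SVP on the geometries of the RGD1 data set; the energies are that set's own, at B3LYP-D3/TZVP; the set assigned the saddle point to this reaction with a trained classifier, and it reports no path followed from it at a DFT level. The calculation gives a barrier of 46.9 kcal/mol in electronic energy at B3LYP-D3/TZVP in the gas phase (above the separate reactants, each as the data set optimised it on its own). For the balance of the two sides it gives a reaction energy of -69.3 kcal/mol in electronic energy at B3LYP-D3/TZVP in the gas phase (between the molecules of the two sides, each as the data set optimised it on its own). The way back from the six-membered ring has a reverse barrier of 116.1 kcal/mol in electronic energy at B3LYP-D3/TZVP in the gas phase (above the product as the data set optimised it on its own).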